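Let us put the reaction on the board: `[CH:8]([C@H]1[C@H](CC(=O)OCCc2ccc(O)cc2)C(=CO[C@H]1O)C(=O)OC)=[CH2:5].Fc1ccc(cc1)[C:1]#[N+:7][O-:9]>>[C@@H:8]1([O:9][N:7]=[C:1]([CH2:5]1)c1ccc(cc1)F)[C@@H]1[C@@H](OC=C(C(=O)OC)[C@H]1CC(=O)OCCc1ccc(O)cc1)O`. We begin with the neighbours of the reacting atoms, as the drawing gives them. C5 is the methylene end of the vinyl group and bears only hydrogens. C8 bears one hydrogen and is joined to a ring carbon, which stands next to the carbon carrying the hydroxyl group. That ring has six members, one of them an oxygen. On the other partner, C1 carries the fluorophenyl ring and is triply bonded to N7. N7 carries O9, with the formal positive charge on N7 and the formal negative charge on O9.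

Read left to right, the step is a cycloaddition of a nitrile oxide to a terminal alkene.

Two bonds form, C5-C1 and C8-O9. C5-C8 falls to a single bond, and C1-N7 drops to a double bond. The product carries a new five-membered ring.

What should we look for at the saddle point? The forecaster was shown the drawings, the changing bonds, the method and what was asked, but no number. The forecaster expected an early transition state, with C5-C1 formation running ahead of C8-O9 formation. The forecaster reasoned that the branched substituent on C8 would hinder the approach of O9 and would stretch C8-O9 relative to C5-C1. The forecaster pictured the bending of the dipole at C1 and N7 as a cost, and it expected the alkene to offer little orbital stabilisation. The forecaster reasoned that the large polar substrate would attract the aromatic dipole, and that this attraction should lower the barrier.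

How high is the step, and where does it end?

Behind energies and geometries stands OrbMol v2, a neural network potential. The potential aims to copy ωB97M-V/def2-TZVPD. Energies and geometries both carry a correction from a small network trained on related steps at the potential's target DFT level.

Now we look at the structure itself. The saddle point shows lengths of 2.17 Å for C5-C1 and 2.28 Å for C8-O9. The guess of 2.25 Å for C5-C1 turned out 0.08 Å too long. On the carbon-oxygen side, the guess of 2.42 Å for C8-O9 lay 0.14 Å too long.

We add a second measure here: GFN2-xTB provided the Wiberg bond orders and the charges. For the new contacts we have a C5-C1 bond order of 0.26 at the transition state and a C8-O9 bond order of 0.19. The same structure carries a C5-C8 bond order of 1.69, a C1-N7 bond order of 2.08 and an N7-O9 bond order of 1.37. Set beside these, the new ring has C5-C1 of length 1.50 Å at the product end of the path and C8-O9 measuring 1.45 Å at the product end of the path.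

Where does the charge go between the partners? The substrate has given up electron density at the transition state, and the fluorophenyl nitrile oxide has taken up electron density at the saddle point.

The zero is the separated molecules, with gas-phase electronic energy. The calculation arrives at a 10.4 kcal/mol barrier. The blind guess of 9.0 kcal/mol for the barrier ended up 1.4 kcal/mol too low. For the step as a whole we write down an energy change of -51.8 kcal/mol, between the separate, relaxed molecules of both sides. A single starting conformer underlies the barrier.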